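I start at the reactant end of the path, where every bond stands as drawn. The step is `CC[C@H:7](C=O)[CH2:3][O:9][C:6](SC)=[S:5]>>CC[C:7](C=O)=[CH2:3].CS[C:6](=[O:9])[SH:5]`. The step drawn here, read from left to right, is a Chugaev elimination.

I read the left side. C7 carries H7, an ethyl group, an aldehyde group and the methylene carbon C3. C3 carries O9. O9 is joined to C6. C6 carries a methylthio group and is double-bonded to S5. So the chain runs C7, C3, O9, C6, S5, with H7 sitting on C7 at one end of it.

Now the right side. There are two molecules. In one, C7 and C3 share a double bond, and the aldehyde group and the ethyl group are still on C7. The other holds C6 with O9 double-bonded to it, S5 with the former H7 on it, and the methylthio group.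

I list the changes. H7-S5 forms. H7-C7 breaks. C3-O9 breaks. That makes one new bond and two lost ones. C7-C3 rises to a double bond. O9-C6 rises to a double bond. C6-S5 drops to a single bond. At the transition state the reacting atoms form a ring of six atoms. I name them: H7, S5, C6, O9, C3 and C7.

I fix my yardsticks now. Unless something else is named, an energy here is an electronic energy at B3LYP-D3(BJ)/def2-SVP in the gas phase and a barrier is counted from the minimum at the reactant end of the path. By bond order is meant the Wiberg bond order in the IAO basis.

I keep my eye on H7-S5, H7-C7 and C3-O9. In the calculation, once 2% of the stretch of the path in which the bonds change lies behind, the electronic energy at B3LYP-D3(BJ)/def2-SVP in the gas phase has come to 10.6 kcal/mol above the minimum at the reactant end of the path; H7-S5 measures 2.20 Å (bond order 0.06), H7-C7 measures 1.11 Å (0.83), C3-O9 measures 1.45 Å (0.89).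

I move on along the path. Where does the transition state lie? The transition state lies at 71% of the stretch of the path in which the bonds change. How high does it stand? The climb comes out as a barrier of 34.3 kcal/mol in electronic energy above the minimum at the reactant end of the path at B3LYP-D3(BJ)/def2-SVP in the gas phase. Beside that stands a barrier of 40.5 kcal/mol in electronic energy above the minimum at the reactant end of the path at ωB97M-V/def2-TZVP//B3LYP-D3(BJ)/def2-SVP in the gas phase.

Is the transition state early, central or late? Early or late is judged here by the bond orders: on average the three forming and breaking bonds have come 49% of their way at the transition state (early under 40%, late over 60%), which makes it central; the place on the way, in per cent of the stretch, is a second measure.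

Do H7-C7 and H7-S5 change together or one after the other? Along the path H7-C7 and H7-S5 change together. And where does C3-O9 reach half of its change? C3-O9 reaches half of its change at 70% of the stretch of the path in which the bonds change. The path has a single stage.

I return to H7-S5, H7-C7 and C3-O9 at one more point. Once 75% of the stretch of the path in which the bonds change lies behind, the electronic energy at B3LYP-D3(BJ)/def2-SVP in the gas phase has come to 32.1 kcal/mol above the minimum at the reactant end of the path; H7-S5 measures 1.50 Å (bond order 0.66), H7-C7 measures 1.52 Å (0.26), C3-O9 measures 1.97 Å (0.29).

Next, the path goes on beyond the point at 75% of that stretch: the energy there is still 29.5 kcal/mol above the minimum at the product end of the path. The calculation gives a reaction energy of 2.6 kcal/mol in electronic energy between the minima at the two ends of the path at B3LYP-D3(BJ)/def2-SVP in the gas phase.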